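`c1ccc([C:8]([O:4][CH2:7][CH:2]=[CH2:5])=[S:9])cc1>>c1ccc([C:8](=[O:4])[S:9][CH2:5][CH:2]=[CH2:7])cc1`

`c1ccc([C:8]([O:4][CH2:7][CH:2]=[CH2:5])=[S:9])nc1>>c1ccc([C:8](=[O:4])[S:9][CH2:5][CH:2]=[CH2:7])nc1`

The pair shown is made of two reactions of a single class: from left to right as drawn, a [3,3] rearrangement of an O-allylic thiono compound to the S-allylic thiolo compound, drawn as one step each time.

One ring atom separates the two members: a ring carbon with its hydrogen in the phenyl member is a ring nitrogen in the 2-pyridyl member. That nitrogen stands in the six-membered ring beside the ring carbon that holds C8, with that one ring carbon between it and C8. On the left-hand side of each reaction, C8 carries the ring, a double bond to sulfur S9 and a single bond to oxygen O4. O4 holds an allyl chain by its methylene end C7, and the chain runs on to C2 and the terminal carbon C5, with its double bond between C2 and C5. On the right-hand side, S9 holds that chain by C5, and O4 is bound to C8 alone. The right-hand side has a new S9-C5 bond, and the O4-C7 bond is gone. C8-O4 rises to a double bond and S9-C8 drops to a single bond. C7-C2 rises to a double bond and C2-C5 drops to a single bond. The changed group sits on an atom whose bonds change: on both sides of both reactions, the phenyl or 2-pyridyl ring is attached directly to C8.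

The structures of reactants and products were optimised once, at B3LYP-D3(BJ)/def2-SVP, and their harmonic frequencies come from that level too; a reaction energy is, for both members, the difference between the reactant and the product, each at its lowest located minimum, left-hand side subtracted from right-hand side; two reaction energies within 1.0 kcal/mol of each other are too close to call; otherwise the more negative one is named as the lower; only the kind of energy changes; level and medium stay B3LYP-D3(BJ)/def2-SVP and the gas phase; in the free energies the temperature is 298.15 K and each molecule is an ideal gas at 1 atm.

In electronic energy, -10.9 kcal/mol is computed as the reaction energy of the phenyl member, -13.3 kcal/mol as that of the 2-pyridyl member: a difference of 2.4 kcal/mol, and the 2-pyridyl member lies lower.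

The reaction energies in free energy are -11.7 kcal/mol (the phenyl member) and -13.8 kcal/mol (the 2-pyridyl member); the difference comes to 2.1 kcal/mol, and the lower value belongs to the 2-pyridyl member.

The 2-pyridyl member's reaction energy less the phenyl member's equals the energy of an exchange on paper, in which the 2-pyridyl member's reaction runs forwards and the phenyl member's backwards.

The step from electronic energy to free energy changes the reaction energy of the phenyl member by -0.8 kcal/mol and that of the 2-pyridyl member by -0.5 kcal/mol; with its sign, the difference is -2.4 kcal/mol before and -2.1 kcal/mol after the change, 0.3 kcal/mol apart.

Within the class (143 counted pairs from 121 reactions), 0.5 kcal/mol is the median size of a difference's change, 0.8 kcal/mol that of a reaction energy's shift; in eight pairs out of ten the change is 1.2 kcal/mol or less; of 64 pairs with a lower member in electronic energy, that member is still the lower in free energy in 47, the other one in 1, and the call is too close in 16; this pair is part of that count.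

If a further pair from the class is to be judged, take the difference as it stands in electronic energy and use that value in free energy: eight pairs out of ten stay within 1.2 kcal/mol; of the 64 ranked pairs the ranking survives in 47; for a single reaction energy the median shift is 0.8 kcal/mol, above the difference's 0.5 kcal/mol yet under two times that; agreement between the two settings is counted; the accuracy of the harmonic treatment is a separate matter.

This pair: a change of 0.3 kcal/mol in the difference, within the 1.2 kcal/mol that covers eight pairs in ten; in electronic energy as in free energy, the lower reaction energy belongs to the 2-pyridyl member.

How often such an estimate holds was counted on some computed cases of the class; for further cases it may hold less often.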